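Which groups sit on or next to the reacting atoms of `O=[C:2]1[C@@H:4]2C[C@@H](c3ccc(Br)cc3)[C@@H:3]([CH:8]=[CH:6]2)[O:1]1>>O=[C:2]=[O:1].Brc1ccc([C@@H]2C[CH:4]=[CH:6][CH:8]=[CH:3]2)cc1`? C2 is the carbonyl carbon of a lactone: it bears the carbonyl oxygen and is bonded to the ring oxygen O1. O1 is bonded to C3, and the other neighbour of C2 is C4. C3 and C4 are the two bridgehead carbons, and each carries one hydrogen. C6 and C8 are joined by the double bond of the reactant, with C6 on C4 and C8 on C3. The bromophenyl group stands on none of the labelled atoms: it sits on the carbon next to C3, and the carbon next to C4 is a methylene.

How is the frame built? Three bridges of two atoms each link C3 and C4. One is O1 with C2, one is C8 with C6, and one is the methylene with the carbon that bears the bromophenyl group. Any two of these bridges make a six-membered ring.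

What leaves, and what stays? C2 and both of its oxygens leave as carbon dioxide. For that, C4-C2 breaks and C3-O1 breaks. Those are the two bonds lost, and no bond forms between atoms that were apart.

Where do the double bonds end up? C4-C6 rises to a double bond, and C8-C3 rises to a double bond. C6-C8 drops to a single bond. O1-C2 rises to a double bond, so the departing carbon holds two double bonds to oxygen. The six-membered carbon ring that stays is a cyclohexadiene, with its diene running along C4, C6, C8 and C3. The methylene and the carbon bearing the bromophenyl group take part in none of these changes.

How high is the barrier to this loss of carbon dioxide?

Each number in a solvent rests on single points at the gas-phase geometries, in electronic energy at B3LYP-D3(BJ)/def2-SVP, and is set against the gas phase; the barrier is counted from the minimum at the reactant end of the path; up to 0.5 kcal/mol counts as about the same. The calculation finds a barrier of 31.6 kcal/mol in the gas phase for this step. In the conductor-like model acetonitrile lowers the barrier by 2.2 kcal/mol and toluene lowers it by 1.1 kcal/mol. In SMD acetonitrile lowers the barrier by 1.8 kcal/mol and toluene lowers it by 0.9 kcal/mol. For each solvent the two continuum models, the conductor-like one and SMD, give barriers within 0.5 kcal/mol of each other.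

The charges are IAO charges. The labelled atoms are the carbonyl carbon C2, the ring oxygen O1, the bridgehead carbons C3 and C4, and the alkene carbons C6 and C8; at them C4-C2 and C3-O1 break, C4-C6, C8-C3 and O1-C2 rise to double bonds, and C6-C8 drops to a single bond. At the transition state the labelled atoms bear about as much charge, signs aside, as at the reactant end of the path. Take 100 steps computed alike whose labelled atoms bear about as much charge, signs aside, at the transition state: acetonitrile in the conductor-like model lowers the barrier in 47 of them, leaves it about the same in 35 and raises it in 18; this step is among the 47 with the lower barrier; in SMD acetonitrile lowers this step's barrier. With the geometries unchanged, a better level, ωB97M-V/def2-TZVP, gives this step a gas-phase barrier of 38.6 kcal/mol.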